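Take nothing on trust and begin with the drawing: `O=[C:8]=[C:6](F)F.CC(=O)C(C)(C)[C:5]#[CH:1]>>CC(=O)C(C)(C)[C:5]1=[CH:1][C:6](F)(F)[C:8]1=O`. In the ketene, C8 carries the oxygen and C6 carries both fluorine atoms, and a double bond joins C6 and C8. In the alkyne, C1 carries the one hydrogen and C5 carries a quaternary carbon. That carbon holds two methyl groups and an acetyl group.

As drawn, from left to right, this step is a [2+2] cycloaddition of a ketene with an alkyne to a cyclobutenone.

Read the labels across the arrow. Two bonds form: C6-C1 and C8-C5. C6-C8 drops to a single bond. C5-C1 is drawn as a triple bond on the left and as a double bond on the right. The ring atoms in the drawn product run C5, C1, C6, C8, with the two fluorine atoms on C6, the oxygen on C8, the hydrogen on C1 and the quaternary carbon on C5. The acetyl group and the methyl groups carry no label.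

A drawing holds no heights and no distances along a path, and those have to come from the calculation. What follows is electronic energy at B3LYP-D3(BJ)/def2-SVP in the gas phase, with each barrier counted from the complex of the two partners, wherever nothing else is named. The bond orders are of Wiberg's kind, in the IAO basis. The path runs in two stages through a single transition state, with no minimum between them.

Where does the transition state lie? 18% of the stretch of the path in which the bonds change lies before the transition state. How high does it stand? The climb comes out as a barrier of 8.0 kcal/mol in electronic energy above the complex of the two partners at B3LYP-D3(BJ)/def2-SVP in the gas phase. Beside it stands a barrier of 10.2 kcal/mol in electronic energy above the complex of the two partners at ωB97M-V/def2-TZVP//B3LYP-D3(BJ)/def2-SVP in the gas phase. How far have the bond changes come at that saddle point? Judged by how far the bond changes have come at the transition state, 22% on average (under 40% early, over 60% late), the transition state is early; the per cent of the stretch says where it lies on the way, which is another measure. Which of C8-C5 and C6-C1 has come further there? At the transition state, C8-C5 is further along than C6-C1.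

Do the two new bonds change together or one after the other? Along the path C6-C1 lags behind C8-C5. At what share of the stretch does each of them reach the midpoint of its change? C8-C5 reaches half of its change at 23% of the stretch of the path in which the bonds change, and C6-C1 reaches half of its change at 67% of that stretch.

Past the transition state, how far apart do C8 and C5 stand, and C6 and C1? Once 25% of the stretch of the path in which the bonds change lies behind, the electronic energy at B3LYP-D3(BJ)/def2-SVP in the gas phase has come to 7.1 kcal/mol above the complex of the two partners; C6-C1 measures 2.69 Å (bond order 0.17), C8-C5 measures 1.74 Å (0.54). And what do C6-C1 and C8-C5 show at the last point of the stretch? Once 100% of that stretch lies behind, the energy has come to -31.3 kcal/mol; C6-C1 measures 1.63 Å (bond order 0.91), C8-C5 measures 1.49 Å (0.96). The point at 100% of that stretch is not the path's end: its energy stands 36.3 kcal/mol above the minimum at the product end of the path. The calculation gives the step a -67.6 kcal/mol reaction energy in electronic energy between the minima at the two ends of the path at B3LYP-D3(BJ)/def2-SVP in the gas phase.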